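Reacting atoms and what sits on them, straight from the drawing: `c1cc(C[C:5]#[CH:3])co1.C[BH:8]C>>C[B:8](C)/[CH:3]=[CH:5]/Cc1ccoc1`. The alkyne end C3 is terminal and carries one hydrogen. Its neighbour C5 carries a methylene group, and that methylene links to a furan, so the ring stands one carbon away from the triple bond. The furan is a five-membered ring with one oxygen, and the link goes to a ring carbon that has no bond to that oxygen. The partner is dimethylborane: B8 carries two methyl groups and the hydrogen H8. Now what happens at these atoms. Boron goes onto the terminal carbon, where C3-B8 forms. H8 leaves boron as B8-H8 breaks, and it goes to the internal carbon, where C5-H8 forms. C3-C5, a triple bond in the alkyne, is a double bond in the product, with boron and H8 on the same side of it and boron opposite the methylene. C3 now bears boron and its hydrogen; C5 bears the former H8 and the methylene.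

This reaction's class has a card (the numbers of one class's reactions, counted together), which rests on 32 reactions of our own computing; each is, as drawn, a hydroboration of an alkyne by a free monomeric borane, boron and hydrogen adding to one side over four centres; all of them pair a terminal alkyne with dimethylborane, or methoxyethyne with catecholborane; of each the card counts the path that forms the new stereogenic double bond in the (E) form. Measured from the separated molecules, every barrier here is an electronic energy at ωB97M-V/def2-TZVP//B3LYP-D3(BJ)/def2-SVP in the gas phase. With 1.6 kcal/mol as their median, eight of ten of the card's barriers fall between 0.0 kcal/mol and 3.4 kcal/mol. For a member left out, the estimate by the others' median lies 1.6 kcal/mol from its calculated barrier on the mean; it comes within two kcal/mol for 84% of the members. The other members' median gives this reaction 1.6 kcal/mol. This reaction's own calculation finds a barrier of 0.8 kcal/mol. Among the card's barriers this one lies inside the span that holds eight of ten. 0.8 kcal/mol too high: so the estimate came out, a miss smaller than the card's mean error of 1.6 kcal/mol. At the saddle point, C3-B8: between 1.74 Å and 1.82 Å in eight of ten of the card's reactions, 1.77 Å by the card's estimate, 1.78 Å in the calculation; C5-H8: between 1.85 Å and 1.97 Å in eight of ten of the card's reactions, 1.87 Å by the card's estimate, 1.88 Å in the calculation; B8-H8: between 1.23 Å and 1.25 Å in eight of ten of the card's reactions, 1.25 Å by the card's estimate, 1.24 Å in the calculation.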